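Student: Where does the silyl group go in this step, and how high is the climb?

Tutor: Start with the drawing: `c1cc(/[CH:5]=[CH:7]\[CH2:2][SiH3:9])ccn1>>c1cc([C@@H:5]([SiH3:9])[CH:7]=[CH2:2])ccn1`. On the left, Si9 sits on the methylene carbon C2. C2 is joined to C7, and C7 is double-bonded to C5, which carries a hydrogen and a pyridine ring, attached at the ring carbon opposite the nitrogen. On the right, Si9 sits on C5, the carbon that bears the ring, and C2 is now the end of a terminal double bond to C7. So Si9-C5 forms and Si9-C2 breaks. C2-C7 rises to a double bond, and C7-C5 drops to a single bond. The step drawn here, read from left to right, is a 1,3-silyl shift of an allylsilane.

That drawing leaves several questions open. Do these changes happen in a single passage, or does an intermediate lie between the two ends? How far does silicon stand from each carbon at the top of the path? Which of its two bonds moves first?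

Along the path the bonds change in one stage. The saddle point shows lengths of 2.40 Å for Si9-C5 and 2.42 Å for Si9-C2 at the transition state. For the next numbers we need our terms: the bond orders are of Wiberg's kind, in the IAO basis and the charges are IAO charges, at B3LYP-D3(BJ)/def2-SVP. Silicon holds on there with an Si9-C5 bond order of 0.22 at the transition state and an Si9-C2 bond order of 0.21. Each bond's progress tells a different story: Si9-C5 stands at 22% of its change in bond order, while Si9-C2 stands at 77% of its change in bond order. As for the sequence, along the path Si9-C2 changes before Si9-C5.

Where between the two ends does this structure lie? The transition state is central, and on average the two forming and breaking bonds stand at 49% of their change in bond order at the transition state.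

What happens to the charge on the migrating silicon? The calculation pairs Si9 with a charge of 0.64 e at the reactant end of the path with Si9 with a charge of 0.74 e at the transition state.

Now for your second question, the climb. The setting, unless another is named: enthalpy, PBE0-D3(BJ)/def2-TZVP//B3LYP-D3(BJ)/def2-SVP, the gas phase, with a barrier measured from the minimum at the reactant end of the path. For this shift the calculation gives a 41.4 kcal/mol barrier in enthalpy above the minimum at the reactant end of the path at PBE0-D3(BJ)/def2-TZVP//B3LYP-D3(BJ)/def2-SVP in the gas phase. And where does the step end? The calculation gives a 3.8 kcal/mol reaction energy in enthalpy between the minima at the two ends of the path at PBE0-D3(BJ)/def2-TZVP//B3LYP-D3(BJ)/def2-SVP in the gas phase.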